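`CC(C)(C)O/[CH:8]=[CH:9]\[O:1][CH2:5]/[CH:2]=[CH:6]/C`

Look at the ring of six atoms in which everything happens: O1, C5, C2, C6, C8 and C9. The reactant is `CC(C)(C)O/[CH:8]=[CH:9]\[O:1][CH2:5]/[CH:2]=[CH:6]/C`, and you can trace the chain from C8 through C9, O1, C5 and C2 to C6. One bond closes the ring: C8-C6 forms. One bond opens it on the other side: O1-C5 breaks. Around them, C9-O1 rises to a double bond, C5-C2 rises to a double bond, C8-C9 drops to a single bond, and C2-C6 drops to a single bond. The product is `CC(C)(C)O[C@@H:8]([C@H:6](C)[CH:2]=[CH2:5])[CH:9]=[O:1]`, an aldehyde with a terminal vinyl group. In the calculation the six reacting atoms take a boat shape at the saddle point.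

How high is the barrier? That depends on what you mean by the word, and you need a convention. Here, energies are given in electronic energy at ωB97M-V/def2-TZVP//B3LYP-D3(BJ)/def2-SVP in the gas phase, unless something else is named, and a barrier is counted from the reactant at its lowest located minimum. For this saddle point the calculation finds a barrier in electronic energy above the reactant at its lowest located minimum at ωB97M-V/def2-TZVP//B3LYP-D3(BJ)/def2-SVP in the gas phase that comes to 34.1 kcal/mol.

From where do you count? There is one molecule only, and a second starting point is the end of the path itself, which leads to a barrier in electronic energy above the minimum at the reactant end of the path at ωB97M-V/def2-TZVP//B3LYP-D3(BJ)/def2-SVP in the gas phase that comes to 34.1 kcal/mol.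

Now walk with me through the kinds of energy. What does the zero-point energy do? As computed, going from electronic energy to electronic energy with zero-point energy at B3LYP-D3(BJ)/def2-SVP in the gas phase lowers the barrier, counted from the reactant at its lowest located minimum, by 2.0 kcal/mol. Next is the enthalpy, and the result is a barrier in enthalpy above the reactant at its lowest located minimum at ωB97M-V/def2-TZVP//B3LYP-D3(BJ)/def2-SVP in the gas phase that comes to 31.9 kcal/mol. Then comes the free energy, where you get a barrier in free energy (harmonic, 1 atm) above the reactant at its lowest located minimum at ωB97M-V/def2-TZVP//B3LYP-D3(BJ)/def2-SVP in the gas phase that comes to 32.7 kcal/mol.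

What about the soft vibrations? In the treatment after Grimme each vibration's entropy lies between that of a harmonic oscillator and that of a free rotor, closer to the rotor the softer the vibration is, while zero-point energy and enthalpy stay harmonic. With it the saddle point stands at a barrier in free energy (low modes after Grimme, 1 atm) above the reactant at its lowest located minimum at ωB97M-V/def2-TZVP//B3LYP-D3(BJ)/def2-SVP in the gas phase that comes to 32.5 kcal/mol. And the standard state? Changing it gives a barrier in free energy (low modes after Grimme, 1 M) above the reactant at its lowest located minimum at ωB97M-V/def2-TZVP//B3LYP-D3(BJ)/def2-SVP in the gas phase that comes to 32.5 kcal/mol.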